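`Br[C:4]([CH:7]=[CH2:2])=[CH2:9].C[C:6](C1CC1)=[S:5]>>C[C@:6]1(C2CC2)[CH2:2][CH:7]=[C:4](Br)[CH2:9][S:5]1`

`Br[C:4]([CH:7]=[CH2:2])=[CH2:9].COC[C:6](C)=[S:5]>>COC[C@@:6]1(C)[CH2:2][CH:7]=[C:4](Br)[CH2:9][S:5]1`

Each of the two reactions drawn here, read from left to right, is a hetero-Diels-Alder reaction of a diene with a thiocarbonyl compound.

Both reactions start from one diene, a four-carbon chain running C2, C7, C4, C9, with a bromine atom on C4 and double bonds at C2-C7 and C4-C9. Both partners of this diene hold a thiocarbonyl group, C6-S5, with a methyl group on C6. In each reaction, C2-C6 forms and C9-S5 forms, so the two ends of the diene close onto the two ends of the thiocarbonyl group. No bond is drawn as broken outright. C6-S5 drops to a single bond. C2-C7 and C4-C9 each drop to a single bond, and C7-C4 rises to a double bond.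

The one change is the second group on C6. In the cyclopropyl member it is a cyclopropyl ring, attached through one of its ring carbons. In the methoxymethyl member it is a methoxymethyl group, attached through its methylene carbon, with the oxygen bonded to that carbon. Either group sits directly on C6, a reacting atom that gains the new bond C2-C6. Each product is a six-membered ring of S5, C9, C4, C7, C2 and C6. The bromine stays on C4, at the ring's double bond C7-C4, and C6 carries the methyl group and the changed group beside its ring bonds to C2 and S5.

Every barrier below is an electronic energy at B3LYP-D3(BJ)/def2-SVP; a barrier means, for both members, the height above the separated molecules; the energies in both media rest on the geometries optimised in the gas phase; no lower barrier is named where the two lie within 1.0 kcal/mol. In the gas phase, the cyclopropyl member has a barrier of 8.7 kcal/mol and the methoxymethyl member one of 4.6 kcal/mol; the gap is 4.1 kcal/mol, and the lower barrier is the methoxymethyl member's. The cyclopropyl member comes to a barrier of 9.7 kcal/mol in a conductor-like polarizable continuum model of acetonitrile, the methoxymethyl member to one of 5.6 kcal/mol, a gap of 4.1 kcal/mol with the methoxymethyl member as the lower. Set against the gas phase, the conductor-like model of acetonitrile moves the cyclopropyl member's barrier by +1.0 kcal/mol and the methoxymethyl member's by +1.0 kcal/mol: taken as the methoxymethyl member's barrier less the cyclopropyl member's, the gap is -4.1 kcal/mol before the change and after, the same to the tenth. Over 80 counted pairs, made of 107 reactions of this class, 0.8 kcal/mol is the median size of a barrier's move and 0.4 kcal/mol that of a gap's; eight of ten gaps move by 0.7 kcal/mol or less; of the 57 pairs whose gap is called in the gas phase, the order in the conductor-like model of acetonitrile is the same in 55, the reverse in none and too close to call in 2; this pair is among those counted. Turning to a further pair of the class, the gap in the gas phase stands for the gap in the conductor-like model of acetonitrile, give or take 0.7 kcal/mol in eight cases of ten; the barriers themselves move at least twice as far: 0.8 kcal/mol in the median against 0.4 kcal/mol; these numbers are on the change of medium alone, not on how true the continuum model is. This pair's own move of the gap, 0.0 kcal/mol, lies within the 0.7 kcal/mol that covers eight cases of ten; the order of the two holds, with the methoxymethyl member the lower in the gas phase as in the conductor-like model of acetonitrile.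

How often such an estimate holds was counted on some computed cases of the class; for further cases it may hold less often.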